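In `O[C@H:5]1[CH2:6][CH2:7][C@H:8]1O>>O[CH:8]=[CH2:7].O[CH:5]=[CH2:6]`, what has to happen to C5-C8 and C6-C7, and what to C5-C6 and C7-C8?

A class here gathers steps in which the same bonds change; in this step two carbon-carbon bonds break and two carbon-carbon single bonds become double bonds; its fellow members are steps that start from one molecule, from two public data sets, recomputed here. For the class it counts which bonds change and which of them share an atom, nothing else in the molecule; no member has more than 10 non-hydrogen atoms.

The bonds to break are C5-C8 and C6-C7, two opposite edges of the ring, while C5-C6 and C7-C8 each rise to a double bond. Now read the reactant. It is a cyclobutane diol, one ring of four carbon atoms, joined in the order C5, C6, C7, C8 and back to C5. C5 and C8 are neighbours, and each bears a hydroxyl group and one hydrogen; each is a stereocentre, and the drawing fixes its configuration. C6 and C7 are methylene carbons with two hydrogens each. The reactant is a single uncharged molecule. At the saddle point the reacting atoms C5, C6, C7 and C8 form a ring of four atoms. The products are two separate molecules of vinyl alcohol: one holds the new C5-C6 double bond, the other the new C7-C8 double bond. In each, the carbon C5 or C8 now bears its hydroxyl group, one hydrogen and a double bond to a methylene end.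

Both barriers are electronic energies in the gas phase, counted from the minimum at the reactant end of the path, on geometries from B3LYP-D3(BJ)/def2-SVP. +4.1 kcal/mol: by so much this step's barrier moves from B3LYP-D3(BJ)/def2-SVP, 90.8 kcal/mol, to ωB97M-V/def2-TZVP, 94.9 kcal/mol. That move has a median of +4.6 kcal/mol in its class (67 steps computed alike) and runs from +2.3 kcal/mol to +6.7 kcal/mol in eight of ten: this step lies inside that span. Add the class's median to a barrier at B3LYP-D3(BJ)/def2-SVP: in eight of ten or more of these steps the sum lay within 2.3 kcal/mol of the barrier at ωB97M-V/def2-TZVP; on a next step of the class allow for as much. This step's own barriers, 90.8 kcal/mol at B3LYP-D3(BJ)/def2-SVP and 94.9 kcal/mol at ωB97M-V/def2-TZVP, differ by 4.1 kcal/mol; adding the median gives 95.4 kcal/mol and leaves 0.5 kcal/mol: within the allowance. This step is itself among the 67 steps counted.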